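`C[Si:8](C)(C)[C:1](c1c(F)c(F)c(F)c(F)c1F)=[O:2]>>C[Si:8](C)(C)[O:2][C:1]c1c(F)c(F)c(F)c(F)c1F`

`COc1ccc([C:1](=[O:2])[Si:8](C)(C)C)cc1>>COc1ccc([C:1][O:2][Si:8](C)(C)C)cc1`

Each of the two reactions drawn here, read from left to right, is a 1,2-shift of silicon from carbon to oxygen in an acylsilane.

One group separates the two structures: the aryl ring on C1, which is a pentafluorophenyl ring in the pentafluorophenyl member and a 4-methoxyphenyl ring in the 4-methoxyphenyl member. The rest of the drawing is common to both. Each reactant is an acylsilane, with C1 as the carbonyl carbon, O2 as the carbonyl oxygen and Si8 as the silicon of a trimethylsilyl group. In each reactant, C1 has three neighbours: O2 through a double bond, and Si8 and one ring carbon through single bonds. The three methyl groups remain on Si8 throughout. In both reactions the Si8-O2 bond forms, the Si8-C1 bond breaks, and C1-O2 drops to a single bond.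

The changed group is bonded directly to C1, an atom that loses a bond. In the pentafluorophenyl member, fluorine atoms occupy all five remaining ring carbons, including the two adjacent to the carbon bonded to C1. In the 4-methoxyphenyl member, the methoxy group stands on the ring carbon opposite that attachment point, and the other four remaining ring carbons bear hydrogen. Each product is a siloxycarbene: C1, the carbene carbon, carries the ring and O2 and has two bonds as drawn.

Either member's barrier starts from the reactant at its lowest located minimum; every barrier below is an electronic energy in the gas phase; the energies at both levels rest on the geometries optimised at B3LYP-D3(BJ)/def2-SVP; two barriers that lie 1.0 kcal/mol or less apart count as too close to call. At B3LYP-D3(BJ)/def2-SVP, the pentafluorophenyl member has a barrier of 36.4 kcal/mol and the 4-methoxyphenyl member one of 34.1 kcal/mol; the 4-methoxyphenyl member's is the lower by 2.3 kcal/mol. For the pentafluorophenyl member the barrier at B3LYP-D3(BJ)/def2-TZVP is 32.8 kcal/mol, for the 4-methoxyphenyl member it is 30.7 kcal/mol; the 4-methoxyphenyl member's is the lower by 2.1 kcal/mol. Set against B3LYP-D3(BJ)/def2-SVP, B3LYP-D3(BJ)/def2-TZVP moves the pentafluorophenyl member's barrier by -3.6 kcal/mol and the 4-methoxyphenyl member's by -3.4 kcal/mol: the gap (the 4-methoxyphenyl member's barrier less the pentafluorophenyl member's) goes from -2.3 kcal/mol to -2.1 kcal/mol and so moves by 0.2 kcal/mol. Over 98 counted pairs, made of 80 reactions of this class, a barrier's move has a median size of 3.5 kcal/mol, a gap's move one of 0.2 kcal/mol, and eight of ten gaps move by no more than 0.5 kcal/mol; where the gap is called at B3LYP-D3(BJ)/def2-SVP, in 60 pairs, the order holds at B3LYP-D3(BJ)/def2-TZVP in 57, turns in none and is too close to call in 3; this pair is among those counted. With a further pair of the class in view, the gap at B3LYP-D3(BJ)/def2-SVP stands for the gap at B3LYP-D3(BJ)/def2-TZVP, give or take 0.5 kcal/mol in eight cases of ten; the barriers themselves move at least twice as far: 3.5 kcal/mol in the median against 0.2 kcal/mol; the 0.5 kcal/mol comes from the spread of the gaps' moves and holds nothing of the error of either level. Here the gap moves by 0.2 kcal/mol and so lies within the 0.5 kcal/mol that eight of ten keep; the pair's order holds: the 4-methoxyphenyl member has the lower barrier at B3LYP-D3(BJ)/def2-SVP and at B3LYP-D3(BJ)/def2-TZVP.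

How often such an estimate holds was counted on some computed cases of the class; for further cases it may hold less often.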